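I start with the ring in which the bonds change, and I read it from the reaction as drawn: `c1csc([C:3]#[N+:8][O-:4])c1.CC(=O)O[CH:7]=[CH2:5]>>CC(=O)O[C@@H:7]1[O:4][N:8]=[C:3](c2cccs2)[CH2:5]1`. At the transition state the reacting atoms form a ring of five: C3, N8 and O4 from one molecule, C5 and C7 from the other. On the left, C3 carries the thiophene ring and is triple-bonded to N8, which bears a positive charge. O4 sits on N8 and bears a negative charge. In the partner, C7 carries the acetate group, and C5 is the methylene end of the double bond. On the right, both charges are gone.

Now I count the changes. C3-C5 forms. O4-C7 forms. That makes two new bonds, and they close the five atoms into a ring. C3-N8 drops to a double bond. C5-C7 drops to a single bond. C7 keeps its acetate group, C3 keeps the thiophene ring, and C5 ends up as a methylene between them.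

The step drawn here, read from left to right, is a 1,3-dipolar cycloaddition of a nitrile oxide to an alkene.

Three things stay open. How high is the climb to the saddle point? How far does that number move when only the level of theory changes? Where does the step end? I take them in that order.

For the height I need a convention, and I fix it now: the setting, unless another is named: electronic energy, ωB97M-V/def2-TZVP//B3LYP-D3(BJ)/def2-SVP, the gas phase, with a barrier measured from the separated molecules. The calculation gives a barrier that comes to 13.7 kcal/mol in electronic energy above the separated molecules at ωB97M-V/def2-TZVP//B3LYP-D3(BJ)/def2-SVP in the gas phase.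

On to the second question. I keep the geometries as they are and change only the level. With the saddle point and the minima on both sides kept as optimised at B3LYP-D3(BJ)/def2-SVP, the barrier in electronic energy above the separated molecules in the gas phase comes to 9.6 kcal/mol at B3LYP-D3(BJ)/def2-SVP, 8.0 kcal/mol at B3LYP-D3(BJ)/6-31G(d), 12.8 kcal/mol at B3LYP-D3(BJ)/def2-TZVP, 14.3 kcal/mol at M06-2X/6-311+G(d,p) and 13.7 kcal/mol at ωB97M-V/def2-TZVP.

I measure each shift against the level of the geometries themselves. From B3LYP-D3(BJ)/def2-SVP to B3LYP-D3(BJ)/6-31G(d)//B3LYP-D3(BJ)/def2-SVP the barrier, counted from the separated molecules, falls by 1.6 kcal/mol; both barriers are in electronic energy in the gas phase. Next, from B3LYP-D3(BJ)/def2-SVP to B3LYP-D3(BJ)/def2-TZVP//B3LYP-D3(BJ)/def2-SVP the barrier, counted from the separated molecules, rises by 3.2 kcal/mol; both barriers are in electronic energy in the gas phase. Last, from B3LYP-D3(BJ)/def2-SVP to M06-2X/6-311+G(d,p)//B3LYP-D3(BJ)/def2-SVP the barrier, counted from the separated molecules, rises by 4.7 kcal/mol; both barriers are in electronic energy in the gas phase.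

That leaves the third question, the end of the path. The step has a reaction energy that comes to -39.0 kcal/mol in electronic energy between the minima at the two ends of the path at B3LYP-D3(BJ)/def2-SVP in the gas phase. The step shows a reaction energy that comes to -49.7 kcal/mol in electronic energy between the minima at the two ends of the path at ωB97M-V/def2-TZVP//B3LYP-D3(BJ)/def2-SVP in the gas phase.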